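`C[C:4]1=[CH:10]C=[C:1](C(=O)C(F)(F)F)[CH2:3][CH2:7]1.[CH2:2]=[CH2:11]`

Reading the drawing: a methyl group sits on C4 and a trifluoroacetyl group on C1, and each of these ring carbons stands right beside a methylene carbon, C7 beside C4 and C3 beside C1. C3 and C7 are bonded to each other, and each carries one named hydrogen, H3 on C3 and H7 on C7. The step as drawn is `C[C:4]1=[CH:10]C=[C:1](C(=O)C(F)(F)F)[CH2:3][CH2:7]1.[CH2:2]=[CH2:11]>>C[c:4]1[cH:10]c[c:1](C(=O)C(F)(F)F)[cH:3][cH:7]1.[CH3:2][CH3:11]`. The step drawn here, read from left to right, is a transfer of two hydrogens from a dihydroarene to an alkene, drawn as one step.

Left side first. The molecule `C[C:4]1=[CH:10]C=[C:1](C(=O)C(F)(F)F)[CH2:3][CH2:7]1` is a six-membered carbon ring with two ring double bonds, and it carries a trifluoromethyl ketone side chain. One of those double bonds is C4-C10; the other ends at C1. Its partner `[CH2:2]=[CH2:11]` is ethene, whose two carbons are C2 and C11, each bearing only hydrogens and no substituent.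

Right side. The molecule `Cc1ccc(C(=O)C(F)(F)F)cc1` is a benzene ring with its two substituents para to each other, an aryl trifluoromethyl ketone. The other product, `CC`, is ethane.

New on the product side are H3-C2 and H7-C11, one new bond at each ethene carbon. Gone are H3-C3 and C7-H7, one from each of the two neighbouring ring carbons. H3 ends up on C2 and the former H7 on C11. C2-C11 drops to a single bond. In the ring, C3-C7, C3-C1 and C7-C4 each gain double-bond character.

Both reaction energies are differences between the separate, relaxed molecules of the two sides, product side less reactant side; throughout this class two molecules become two others; a single level serves throughout, B3LYP-D3(BJ)/def2-SVP in the gas phase, for geometries and harmonic frequencies too. The correction of this step is +0.8 kcal/mol: its reaction energy is -38.0 kcal/mol in electronic energy and -37.2 kcal/mol with zero-point energy. Zero-point energy is what vibrations hold even at absolute zero: the correction is the product side's zero-point energy less the reactant side's. Across all classes, over 2,488 computed steps in which two molecules become two others (none larger than 24 non-hydrogen atoms), the corrections have their median at +1.2 kcal/mol; -0.2 kcal/mol to +1.8 kcal/mol holds four in five; where no class is known, the rule by the count of molecules adds nothing to the electronic reaction energy; keep a margin of 1.8 kcal/mol. A step run backwards has the opposite correction, though, so that estimate holds only for steps like those counted. Within the class, over 50 counted steps, the correction has its median at +1.2 kcal/mol; +0.7 kcal/mol to +1.4 kcal/mol holds four of five; this step lies inside that range. For a further step of the class: add 1.2 kcal/mol to its electronic reaction energy to obtain the one with zero-point energy; margin 0.5 kcal/mol, and at least four in five of the counted corrections lie that near the median; neither margin says how accurate a reaction energy is at this level: each measures the spread of the correction. This step by the count of molecules: -38.0 kcal/mol unchanged, against -37.2 kcal/mol from the calculation, a gap of 0.8 kcal/mol, inside the count's margin of 1.8 kcal/mol. With the class known, -38.0 kcal/mol plus 1.2 kcal/mol comes to -36.8 kcal/mol, which leaves 0.4 kcal/mol to the computed -37.2 kcal/mol, inside the class's margin of 0.5 kcal/mol; of the two the class's rule lands nearer.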